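The reactant side shows a five-membered carbon ring holding two conjugated double bonds and one saturated carbon; that carbon carries a hydrogen and a para-hydroxyphenyl group. In the product the hydrogen sits on the neighbouring ring carbon, and the aryl group stands on a double bond.

`Oc1ccc([C@@H:8]2[CH:3]=[CH:2][CH:6]=[CH:9]2)cc1>>Oc1ccc([C:8]2=[CH:3][CH:2]=[CH:6][CH2:9]2)cc1`

As drawn, H8-C9 forms and H8-C8 breaks, while both double bonds of the ring change their places.

Bond by bond, the Wiberg order (IAO basis, at B3LYP-D3(BJ)/def2-SVP) at the reactant end of the path, then at the transition state, then at the product end: H8-C9 0.01, 0.41, 0.92; H8-C8 0.90, 0.46, 0.00; C8-C3 1.01, 1.30, 1.69; C2-C6 1.11, 1.42, 1.79; C3-C2 1.82, 1.49, 1.15; C6-C9 1.82, 1.40, 1.04.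

H8 is the only hydrogen that changes its partner, passing between two adjacent ring carbons, C8 and C9. H8-C9 makes up 58% of the stretching of the two forming and breaking bonds in the transition state's imaginary mode (1177i cm-1): the largest share.

The IAO charges on the named atoms, at B3LYP-D3(BJ)/def2-SVP, in e, again at the reactant end of the path, the transition state and the product end: H8 0.15, 0.25, 0.15; C8 -0.11, -0.06, 0.00; C3 -0.15, -0.21, -0.16; C2 -0.15, -0.16, -0.15; C6 -0.15, -0.20, -0.15; C9 -0.15, -0.19, -0.25.

H8 is bonded to the aryl-bearing carbon C8 on the reactant side and belongs to the ring methylene group at C9 on the product side. In the calculation, at the transition state H8 is more positive than at the reactant end of the path, by 0.10 e, and than at the product end, by 0.10 e.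

Signs left aside, there is more charge on the named atoms at the transition state than at the reactant end of the path or at the product end.

For the passage of H8 from C8 to C9, the calculation gives a barrier in electronic energy above the reactant at its lowest located minimum at ωB97M-V/def2-TZVP//B3LYP-D3(BJ)/def2-SVP in the gas phase that comes to 24.1 kcal/mol.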